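In `C[C:9](=O)[CH2:7]O[C:5](=O)[OH:3]>>O=[C:5]1O[CH2:7]1.C[C:9](=O)[OH:3]`, a methylene carbon, C7, stands between the ketone carbon C9 and an ester oxygen, and that oxygen leads on to C5, a carbonyl carbon that also bears the hydroxyl oxygen O3. What changes in this step is this: a carbon-carbon bond forms, a carbon-oxygen bond forms, a carbon-carbon bond breaks and a carbon-oxygen bond breaks; the class of this step holds steps that start from one molecule, taken from two public data sets and computed anew, that share one pattern of such changes with it. For the class it counts which bonds change and which of them share an atom, nothing else in the molecule; no member has more than 10 non-hydrogen atoms.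

What is the reactant? It is a monoester of carbonic acid, and the group on its ester oxygen holds a ketone: C9 carries a methyl group and a carbonyl oxygen, and C7 carries two hydrogens.

Which bonds change? Two bonds break: C7-C9, which joins the methylene carbon to the ketone carbon, and C5-O3, which joins the carbonyl carbon of the carbonate to its hydroxyl oxygen. Two bonds form: C7-C5 and C9-O3. At the saddle point the reacting atoms C5, O3, C9 and C7 form a ring of four atoms.

What comes out? The new bond C7-C5 closes a three-membered ring with the ester oxygen, the lactone `O=[C:5]1[CH2:7]O1`, where C5 now bears C7 in place of O3. The new bond C9-O3 makes acetic acid, `C[C:9](=O)[OH:3]`, where C9 now bears O3 as a hydroxyl group in place of C7.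

The geometries come from B3LYP-D3(BJ)/def2-SVP; the barriers, electronic energies in the gas phase, count from the minimum at the reactant end of the path. The barrier of this step: 96.7 kcal/mol at B3LYP/def2-SVP; 95.9 kcal/mol at B3LYP-D3(BJ)/def2-SVP; the move, -0.8 kcal/mol. Among the 95 steps of its class computed alike the median move is -0.6 kcal/mol; between -1.2 kcal/mol and 0.0 kcal/mol lie eight of ten: this step lies inside that span. What carries over to a next step computed alike is the barrier at B3LYP/def2-SVP plus the class's median, with an allowance of 0.6 kcal/mol, as an estimate of the barrier at B3LYP-D3(BJ)/def2-SVP: eight of ten or more of the counted steps lay inside. This step's own two misses: 0.8 kcal/mol with nothing added, 0.2 kcal/mol with the median added (96.1 kcal/mol against 95.9 kcal/mol); the second is within the allowance. This step is one of the 95 steps counted.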